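`C[CH:4](C)C.C/[CH:5]=[NH+:2]\[O-:7]`

Exam question: how high is the barrier of the step below, and by how much does that number differ between the levels of theory applied to the same structures?

In one reactant C4 carries three methyl groups and H4. In the other, C5 bears a methyl group and a hydrogen and is doubly bonded to N2; N2 carries a hydrogen and the formal positive charge and is bonded to O7, which carries the formal negative charge. The step as drawn is `C[CH:4](C)C.C/[CH:5]=[NH+:2]\[O-:7]>>C[CH:5]([NH:2][OH:7])[C:4](C)(C)C`. C4-C5 forms, O7-H4 forms and C4-H4 breaks, all in the same step, and C5-N2 drops to a single bond. H4 thus passes from C4 to O7, and the product has a hydroxyl group on N2.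

The saddle point and the minima on both sides were optimised at B3LYP-D3(BJ)/def2-SVP. At the saddle point the reacting atoms C4, C5, N2, O7 and H4 form a ring of five atoms. Every other level here is a single point on those structures. Two questions are open. How high is the barrier at the level of the optimisation? And by how much does each other level differ from it?

Barriers are counted from the separated molecules; unless something else is named they are given in electronic energy, in the gas phase, at B3LYP-D3(BJ)/def2-SVP. For the optimised structures the calculation finds a barrier in electronic energy above the separated molecules at B3LYP-D3(BJ)/def2-SVP in the gas phase that comes to 45.9 kcal/mol. Staying with the same basis set, the next single point gives a barrier in electronic energy above the separated molecules at B3LYP/def2-SVP//B3LYP-D3(BJ)/def2-SVP in the gas phase that comes to 53.7 kcal/mol. Set against B3LYP-D3(BJ)/def2-SVP, B3LYP/def2-SVP//B3LYP-D3(BJ)/def2-SVP raises the barrier, counted from the separated molecules, by 7.8 kcal/mol, both in electronic energy in the gas phase.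

Two further levels share a different basis set. The first of them yields a barrier in electronic energy above the separated molecules at M06-2X/def2-TZVP//B3LYP-D3(BJ)/def2-SVP in the gas phase that comes to 49.9 kcal/mol. Set against B3LYP-D3(BJ)/def2-SVP, M06-2X/def2-TZVP//B3LYP-D3(BJ)/def2-SVP raises the barrier, counted from the separated molecules, by 4.0 kcal/mol, both in electronic energy in the gas phase. The second yields a barrier in electronic energy above the separated molecules at ωB97M-V/def2-TZVP//B3LYP-D3(BJ)/def2-SVP in the gas phase that comes to 50.2 kcal/mol. Set against B3LYP-D3(BJ)/def2-SVP, ωB97M-V/def2-TZVP//B3LYP-D3(BJ)/def2-SVP raises the barrier, counted from the separated molecules, by 4.3 kcal/mol, both in electronic energy in the gas phase.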